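The drawing gives the groups at the reacting atoms: `O=c1o[cH:3][c:4](C(F)(F)F)[cH:2][cH:6]1.CS[C:5]#[C:9]C>>CS[C:5]1=[C:9](C)[C@H:3]2OC(=O)[C@@H:6]1[CH:2]=[C:4]2C(F)(F)F`. The step drawn here, read from left to right, is a Diels-Alder reaction of a 2-pyrone with an alkyne. On the pyrone, C3 carries one hydrogen and is bonded to the ring oxygen, and that oxygen is bonded to the lactone carbonyl carbon. C6 also carries one hydrogen, and it is bonded to the same carbonyl carbon. C4, beside C3, bears the trifluoromethyl group, and C2, which carries one hydrogen, lies between C4 and C6. The pyrone ring has six atoms: one oxygen and five carbons. The alkyne has two different ends: C5 bears a methylthio group, attached through sulfur, and C9 bears a methyl group. Two bonds form, C6-C5 and C3-C9. The sulfur-bearing end of the alkyne is joined to the carbon beside the carbonyl carbon, and the methyl-bearing end is joined to the carbon beside the ring oxygen. Within the pyrone part, C6-C2 drops to a single bond, C4-C3 drops to a single bond, and C2-C4 rises to a double bond. C5-C9 changes from a triple bond to a double bond. In the product, C3 and C6 are the two bridgehead carbons of a bicyclic skeleton, and both are drawn as stereocentres. Three bridges link them: C2 and C4, C5 and C9, and the lactone oxygen with its carbonyl carbon. All barriers rest on electronic energies from B3LYP-D3(BJ)/def2-SVP; the zero of every barrier is the separated molecules; the geometries are those optimised in the gas phase, and a solvent model enters by single-point energies on them. In the gas phase this step's barrier is 12.5 kcal/mol; in a conductor-like polarizable continuum model of toluene it is 12.8 kcal/mol; that makes a shift of +0.3 kcal/mol. With 389 steps of this class counted, the shift of the barrier has +0.7 kcal/mol as its median and +0.3 kcal/mol to +1.2 kcal/mol as the span of eight in ten; this step belongs to those counted and lies at the lower edge of that span. For a further step that belongs to this class, add 0.7 kcal/mol to the value in the gas phase, and the result estimates that step's barrier in the conductor-like model of toluene; that estimate has a margin of 0.5 kcal/mol, the span's greatest distance from the median; that margin is on the change of medium alone; the margin of this class is larger than half of its median shift (0.5 kcal/mol against 0.7 kcal/mol): in eight of ten counted steps the barrier shifts the same way, by +0.3 kcal/mol at one end and +1.2 kcal/mol at the other. This step's barrier by the rule is 12.5 kcal/mol plus 0.7 kcal/mol, which is 13.2 kcal/mol, beside 12.8 kcal/mol computed in the conductor-like model of toluene; the two lie 0.4 kcal/mol apart, inside the margin; without the 0.7 kcal/mol of the rule the gap is 0.3 kcal/mol, the smaller of the two: here the 0.7 kcal/mol takes the estimate further off. B3LYP-D3(BJ)/def2-SVP puts this step's gas-phase barrier too low: on the same geometries ωB97M-V/def2-TZVP gives 21.2 kcal/mol.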